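Two bonds have to be broken in `O=[C:4]1[CH2:3][C@@:5](c2cc(F)cc(F)c2)(C(F)(F)F)[O:2]1>>O=[C:4]=[O:2].Fc1cc(F)cc([C:5](C(F)(F)F)=[CH2:3])c1`: C3-C4 and C5-O2. C3-C5 rises to a double bond, and O2-C4 rises to a double bond. No atom pair is bonded on the product side that was unbonded on the reactant side. The step drawn here, read from left to right, is a loss of carbon dioxide from a beta-lactone ([2+2] cycloreversion to an alkene). The molecule on the left holds a four-membered ring of three carbons and one oxygen. Its ring atoms are O2, C4, C3 and C5 in that sequence, with C5 bonded back to O2. C4 is the carbonyl carbon of the lactone; its doubly bonded oxygen lies outside the ring and carries no label. C3 is a methylene carbon with two hydrogens. C5 has four different partners: O2, C3, a trifluoromethyl group and a phenyl ring with a fluorine atom at each of its two meta positions. The drawing gives this centre a defined configuration. Two molecules stand on the right. One is carbon dioxide, with C4 as its central carbon, flanked by O2 and the unlabelled oxygen. The other is the alkene, in which C3 is the terminal methylene end and C5 is the inner alkene carbon, bearing the trifluoromethyl group and the difluorophenyl ring. This molecule has no stereocentre.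

Electronic energies in the gas phase are used throughout; by reaction energy is meant the difference between the separate, relaxed molecules of the two sides; only the level of the energy changes: the geometries are those of B3LYP-D3(BJ)/def2-SVP. This step's reaction energy is -11.6 kcal/mol at M06-2X/def2-TZVP and -9.6 kcal/mol at ωB97M-V/def2-TZVP: the reaction energy shifts by +2.0 kcal/mol. Within the class, over 172 counted steps, the median shift is +1.9 kcal/mol, with eight of ten between +1.2 kcal/mol and +2.3 kcal/mol; this step, one of those counted, lies inside that span. For a further step in this class, the reaction energy at ωB97M-V/def2-TZVP is estimated as the one at M06-2X/def2-TZVP plus 1.9 kcal/mol, allowing 0.7 kcal/mol, that span's farthest reach from its median; that margin is on the change of level alone. On this step: -11.6 kcal/mol plus 1.9 kcal/mol gives -9.7 kcal/mol, where ωB97M-V/def2-TZVP gives -9.6 kcal/mol; 0.1 kcal/mol apart, inside the margin.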